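The bonds to make and break can be read straight off the drawing: `c1ccc([C:8]#[N+:4][S-:1])cc1.C/[CH:6]=[CH:7]\c1ccoc1>>C[C@H:6]1[C:8](c2ccccc2)=[N:4][S:1][C@H:7]1c1ccoc1`. Two bonds must form, C8-C6 and S1-C7. In the left-hand molecule, C8 stands between the phenyl ring and N4, N4 carries a formal plus charge, and S1 carries a formal minus charge. On the alkene, C6 bears the methyl group and C7 the furan ring. C6-C7 drops to a single bond. C8-N4 is drawn triple on the left and double on the right. No bond is cut outright, and the two partners end up in one ring of five atoms: S1, N4, C8, C6 and C7, with both formal charges gone.

The step drawn here, read from left to right, is a 1,3-dipolar cycloaddition of a nitrile sulfide to an alkene.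

Anyone planning to make this ring wants two figures: the price of reaching the saddle point and the energy of the whole step. The saddle point and the minima on both sides were optimised at B3LYP-D3(BJ)/def2-SVP, and every other level here is a single point on those geometries. How high is the barrier at each level, and how far apart do the levels put it? What does the whole step come to?

Unless something else is named, barriers are counted from the separated molecules and given in electronic energy, in the gas phase, at B3LYP-D3(BJ)/def2-SVP. The starting figure for the climb is a barrier of 6.3 kcal/mol at B3LYP-D3(BJ)/def2-SVP in the gas phase, in electronic energy, above the separated molecules. The first single point brings a barrier of 16.8 kcal/mol at B3LYP/def2-SVP//B3LYP-D3(BJ)/def2-SVP in the gas phase, in electronic energy, above the separated molecules. A change of basis set brings a barrier of 6.2 kcal/mol at B3LYP-D3(BJ)/6-31G(d)//B3LYP-D3(BJ)/def2-SVP in the gas phase, in electronic energy, above the separated molecules. A change of functional then brings a barrier of 5.9 kcal/mol at PBE0-D3(BJ)/def2-SVP//B3LYP-D3(BJ)/def2-SVP in the gas phase, in electronic energy, above the separated molecules. The last single point brings a barrier of 7.9 kcal/mol at PBE0-D3(BJ)/def2-TZVP//B3LYP-D3(BJ)/def2-SVP in the gas phase, in electronic energy, above the separated molecules.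

Now the whole step, from the two separate molecules to the ring. The starting figure here is a reaction energy of -40.6 kcal/mol at B3LYP-D3(BJ)/def2-SVP in the gas phase, in electronic energy, between the separate, relaxed molecules of the two sides. The first single point brings a reaction energy of -29.8 kcal/mol at B3LYP/def2-SVP//B3LYP-D3(BJ)/def2-SVP in the gas phase, in electronic energy, between the separate, relaxed molecules of the two sides. The change of basis set brings a reaction energy of -41.4 kcal/mol at B3LYP-D3(BJ)/6-31G(d)//B3LYP-D3(BJ)/def2-SVP in the gas phase, in electronic energy, between the separate, relaxed molecules of the two sides. The change of functional brings a reaction energy of -50.0 kcal/mol at PBE0-D3(BJ)/def2-SVP//B3LYP-D3(BJ)/def2-SVP in the gas phase, in electronic energy, between the separate, relaxed molecules of the two sides. The last single point brings a reaction energy of -48.0 kcal/mol at PBE0-D3(BJ)/def2-TZVP//B3LYP-D3(BJ)/def2-SVP in the gas phase, in electronic energy, between the separate, relaxed molecules of the two sides.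

Back to the barrier, with each level set beside the level of the geometry, in the same order. At B3LYP-D3(BJ)/def2-SVP, in electronic energy, the D3(BJ) dispersion term lowers the barrier, counted from the separated molecules, by 10.5 kcal/mol. For the change of basis set, going from B3LYP-D3(BJ)/def2-SVP to B3LYP-D3(BJ)/6-31G(d)//B3LYP-D3(BJ)/def2-SVP, in electronic energy in the gas phase, moves the barrier, counted from the separated molecules, by 0.1 kcal/mol: the two values count as about the same. For the change of functional, going from B3LYP-D3(BJ)/def2-SVP to PBE0-D3(BJ)/def2-SVP//B3LYP-D3(BJ)/def2-SVP, in electronic energy in the gas phase, moves the barrier, counted from the separated molecules, by 0.4 kcal/mol: the two values count as about the same. For the last single point, going from B3LYP-D3(BJ)/def2-SVP to PBE0-D3(BJ)/def2-TZVP//B3LYP-D3(BJ)/def2-SVP, in electronic energy in the gas phase, raises the barrier, counted from the separated molecules, by 1.6 kcal/mol.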